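How do I read this step from its structures, and what can I say about its barrier?

Start with the groups drawn on the reacting atoms in `C[C:8]#[N+:7][N-:1][C:4](c1ccncc1)=[O:2]>>C[c:8]1[n:7][n:1][c:4](-c2ccncc2)[o:2]1`. The step drawn here, read from left to right, is a ring closure of an N-acyl nitrile imine to a 1,3,4-oxadiazole.

Walk along the chain of the reactant, `C[C:8]#[N+:7][N-:1][C:4](=[O:2])c1ccncc1`. C8 bears a methyl group and is joined to N7 by a triple bond. N7 carries a formal positive charge and is bonded to N1. N1 carries a formal negative charge and is bonded to C4. C4 is a carbonyl carbon: it holds O2 by a double bond, and its remaining substituent is a pyridine ring, attached through the ring carbon opposite the ring nitrogen. The reactant therefore holds two formal charges of opposite sign and is neutral overall. The five atoms O2, C4, N1, N7 and C8 make an open chain, with O2 at one end and C8 at the other, and none of the five bears a hydrogen.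

Now the changes, bond by bond. Joining the two ends of the chain closes a ring: C8-O2 forms, and it is the one new bond of the step. C8-N7, a triple bond as drawn, drops to a double bond. C4-O2 drops to a single bond. N1-C4 rises to a double bond. No bond breaks as drawn, and the nitrogen-nitrogen link stays a single bond. The methyl group and the pyridine ring take no part in these changes.

The product, `C[c:8]1[n:7][n:1][c:4](-c2ccncc2)[o:2]1`, carries no formal charges and has a new five-membered ring of O2, C8, N7, N1 and C4, with the methyl group on C8 and the pyridine ring on C4.

Counted from the reactant at its lowest located minimum; in this class one molecule passes through the saddle point; all at B3LYP-D3(BJ)/def2-SVP in the gas phase, the geometries and harmonic frequencies too. Added here is the change in zero-point energy, the energy that a molecule's vibrations keep even at absolute zero. The barrier goes from 7.1 kcal/mol in electronic energy to 6.6 kcal/mol with zero-point energy: by -0.5 kcal/mol. In the 97 reactions counted for this class the median correction is -0.4 kcal/mol, four in five from -0.5 kcal/mol to -0.3 kcal/mol. What to try on a further reaction of the class: take off 0.4 kcal/mol, allow a margin of 0.1 kcal/mol; at least four cases in five stayed inside that. For this reaction the median correction gives 6.7 kcal/mol, the computed barrier 6.6 kcal/mol: a gap of 0.1 kcal/mol, inside the margin.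

How often such an estimate holds was counted on some computed cases of the class; for further cases it may hold less often.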